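`C[N-:3][N+:7]#[C:9]c1cccc(F)c1.C[N:4]=[CH2:5]`

Start with the ring of five atoms in which the bonds change: N3, N7, C9, N4 and C5. Here is the step as drawn, with those atoms labelled: `C[N-:3][N+:7]#[C:9]c1cccc(F)c1.C[N:4]=[CH2:5]>>C[N:3]1[N:7]=[C:9](c2cccc(F)c2)[N:4](C)[CH2:5]1`. As drawn, from left to right, this step is a 1,3-dipolar cycloaddition of a nitrile imine to an imine. Partner A is `C[N-:3][N+:7]#[C:9]c1cccc(F)c1`, which bears N3, N7 and C9, and partner B is `[CH2:5]=[N:4]C`, which bears N4 and C5.

What has to happen to get you from left to right? Two bonds form, C9-N4 and N3-C5, and they close the ring. N4-C5 drops to a single bond. C9-N7 is drawn triple on the left and double on the right. And what sits on these atoms? N3 and N4 each carry a methyl group, C5 is a methylene end, and C9 carries the benzene ring with its fluorine.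

That leaves you with some open questions. Do the two new bonds change in step, or does one go ahead? Where on the path does the saddle point lie? Which partner gives electrons to the other? What does it cost to bend each one into shape?

Begin with the geometry. The saddle point shows lengths of 2.15 Å for C9-N4 and 2.52 Å for N3-C5 at the transition state. In the finished ring you find C9-N4 measuring 1.41 Å at the product end of the path and N3-C5 measuring 1.46 Å.

How far has each bond come? Bond orders are Wiberg bond orders in the IAO basis and charges are IAO charges, at B3LYP-D3(BJ)/def2-SVP. The calculation finds a bond order of 0.25 for C9-N4 at the transition state and a bond order of 0.16 for N3-C5. At the two drawn multiple bonds you see a bond order of 2.02 for C9-N7 and a bond order of 1.79 for N4-C5. Put as progress, C9-N4 stands at 23% of its change in bond order, and N3-C5 stands at 15% of its change in bond order. The transition state is early.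

And the sequence? Along the path C9-N4 changes before N3-C5, and the path runs in two stages through a single transition state, with no minimum between them.

Which way do the electrons go? Partner B has given up 0.03 e of charge at the transition state, and partner A has taken up 0.03 e of charge at the transition state. Turn to the frontier orbitals on the same question: the gap from the HOMO of partner B to the LUMO of partner A at B3LYP-D3(BJ)/def2-SVP, 5.2 eV, is smaller than the gap from the HOMO of partner A to the LUMO of partner B at B3LYP-D3(BJ)/def2-SVP, 5.7 eV.

Now for the energies: here the level is PBE0-D3(BJ)/def2-TZVP//B3LYP-D3(BJ)/def2-SVP in the gas phase, energies are told in free energy (harmonic, 1 atm) and a barrier is measured from the separated molecules, save where something else is named. What does the bending cost? The electronic distortion energy of partner B at B3LYP-D3(BJ)/def2-SVP in the gas phase, 1.3 kcal/mol, is smaller than that of partner A, 10.8 kcal/mol. Once distorted, the two partners meet with an electronic interaction energy of -14.3 kcal/mol between the two distorted partners at the transition state at B3LYP-D3(BJ)/def2-SVP in the gas phase.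

So how high is the climb? The calculation gives a barrier of 14.3 kcal/mol above the separated molecules, in free energy (harmonic, 1 atm) at PBE0-D3(BJ)/def2-TZVP//B3LYP-D3(BJ)/def2-SVP in the gas phase.

And where does the step end? It closes with a reaction energy of -46.2 kcal/mol between the separate, relaxed molecules of the two sides, in free energy (harmonic, 1 atm) at PBE0-D3(BJ)/def2-TZVP//B3LYP-D3(BJ)/def2-SVP in the gas phase.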